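What the forecaster could see were the drawn structures, the bonds that change, the level and the medium; it could see no number from the calculation. The reaction as drawn is `C[CH:2]=[N+:1]=[N-:8].COC(=O)[C:4]1=[CH:3]C(=O)C=CC1=O>>COC(=O)[C@@:4]12C(=O)C=CC(=O)[C@@H:3]1[N:8]=[N:1][C@H:2]2C`. As drawn, from left to right, this step is a 1,3-dipolar cycloaddition of a diazo compound to an alkene. Partner A is `C[CH:2]=[N+:1]=[N-:8]`, which bears N1, C2 and N8, and partner B is `COC(=O)[C:4]1=[CH:3]C(=O)C=CC1=O`, which bears C3 and C4.

Start with the drawings. In partner A, C2 carries a methyl group and is joined to N1, and N1 is joined to N8. Partner B is a six-membered ring with two ring carbonyl groups, and C4 in that ring carries the ester group. Two bonds form, C2-C4 and N8-C3. They close a five-membered ring made of C2, N1, N8, C3 and C4, and C3 and C4 end up shared by both rings. C2-N1 drops to a single bond, and C4-C3 drops to a single bond.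

The forecaster judged the C4-C3 double bond strongly electron-poor, with a ring carbonyl group on each side and the ester group on C4. The forecaster reasoned that the methyl group should make C2 the nucleophilic end of the dipole and leave N8 as the weakly bonding end. It expected C2 to donate into the empty orbital of that double bond, and it expected C2-C4 to be the shorter of the two forming bonds at the transition state, with N8-C3 trailing. The forecaster thought C4 would hold C2 off somewhat, since C4 would be turning into a quaternary centre. The forecaster expected a strongly exothermic step and a low barrier above the complex of the two partners, given the electron-poor ring and the alkyl group on the diazo carbon. It reasoned that a low barrier and a large driving force should put the transition state early, with both forming bonds still long.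

Now the calculation, beginning with the geometry. The optimised transition state has a single imaginary frequency of 361i cm-1, and the path has a single stage. There the reacting atoms form a ring of five atoms, and the ester carbonyl group is s-cis, with its oxygen on the same side of its bond to C4 as the double bond C4-C3. The carbon end of the new ring stands at a C2-C4 distance of 2.21 Å at the transition state. The forecast of 2.30 Å for C2-C4 is 0.09 Å longer than the calculated value and counts as a hit. The nitrogen end stands at an N8-C3 distance of 2.14 Å. The forecast of 2.50 Å for N8-C3 is 0.36 Å longer than the calculated value. The forecast that C2-C4 would be the shorter of the two forming bonds does not hold: N8-C3 is the shorter. For scale, the finished ring has a C2-C4 distance of 1.56 Å at the product end of the path and an N8-C3 distance of 1.50 Å. In the imaginary mode itself, of the stretching of the two forming bonds in the imaginary mode, C2-C4 makes up 59%.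

How far have the bonds come? Bond orders are Wiberg bond orders in the IAO basis and charges are IAO charges, at B3LYP-D3(BJ)/def2-SVP. The two new bonds stand at a C2-C4 bond order of 0.35 at the transition state and an N8-C3 bond order of 0.36. The two forming bonds have made 37% of their change in bond order on average, and C2-C4 and N8-C3 are about equally far along at the transition state. Along the route, along the path C2-C4 and N8-C3 change together. Among the bonds already present, the saddle point carries a C2-N1 bond order of 1.26 at the transition state, a C4-C3 bond order of 1.36 and an N1-N8 bond order of 2.26. The blind forecast that the transition state would be early holds: the transition state is early.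

Next, the electrons. Partner A has given up 0.26 e of charge at the transition state, and partner B has taken up 0.26 e of charge at the transition state. On the orbital side, the isolated partners offer the HOMO of partner A at -5.7 eV at B3LYP-D3(BJ)/def2-SVP and the LUMO of partner B at -3.9 eV at B3LYP-D3(BJ)/def2-SVP. The gap from the HOMO of partner A to the LUMO of partner B at B3LYP-D3(BJ)/def2-SVP, 1.8 eV, is smaller than the gap from the HOMO of partner B to the LUMO of partner A at B3LYP-D3(BJ)/def2-SVP, 6.3 eV.

That leaves the energy. What follows is electronic energy at ωB97M-V/def2-TZVP on geometries from B3LYP-D3(BJ)/def2-SVP in the gas phase wherever nothing else is named, with each barrier counted from the complex of the two partners. Bringing each partner into its shape at the saddle point carries a price: the electronic distortion energy of partner B at B3LYP-D3(BJ)/def2-SVP in the gas phase, 8.9 kcal/mol, is smaller than that of partner A, 20.4 kcal/mol. Against that price stands an electronic interaction energy of -30.1 kcal/mol between the two distorted partners at the transition state at B3LYP-D3(BJ)/def2-SVP in the gas phase. The far end of the path, at the finished ring, has a reaction energy of -29.0 kcal/mol in electronic energy between the minima at the two ends of the path at ωB97M-V/def2-TZVP//B3LYP-D3(BJ)/def2-SVP in the gas phase. For the climb itself, the calculation arrives at a barrier in electronic energy above the complex of the two partners at ωB97M-V/def2-TZVP//B3LYP-D3(BJ)/def2-SVP in the gas phase that comes to 10.7 kcal/mol. The blind forecast of 10.0 kcal/mol for the barrier in electronic energy above the complex of the two partners at ωB97M-V/def2-TZVP//B3LYP-D3(BJ)/def2-SVP in the gas phase lies 0.7 kcal/mol under the calculated value and counts as a hit.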